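At the reactant end of the path two molecules lie side by side and share no bond. One is `[CH:5]#[N+:4][CH2-:8]`, a chain of three heavy atoms: C5 is triply bonded to N4, N4 carries the positive formal charge, and the methylene carbon C8 carries the negative one. The other is `C=CC(=O)[CH:1]=[CH2:2]`, a ketone with a vinyl group on each side of its carbonyl carbon. Only one of these vinyl groups reacts, the one made of C1 and C2. C1 is the carbon attached to the carbonyl group and C2 is the terminal methylene carbon.

What has to happen to reach `C=CC(=O)[C@@H:1]1[CH2:8][N:4]=[CH:5][CH2:2]1`? The product holds a ring of five atoms. The drawn structures show what closes it: C5-C2 forms, and C8-C1 forms. Inside the ring, C2-C1 drops to a single bond, and C5-N4 drops from a triple to a double bond. The second vinyl group and the carbonyl group are drawn the same on both sides of the arrow.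

Three questions are open. Where on the path does the transition state lie? How high is it? Do the two new bonds change in step or one after the other?

Two conventions are needed for what comes next. On the bonds, by bond order is meant the Wiberg bond order in the IAO basis. On the energies, energies are given in electronic energy at B3LYP-D3(BJ)/def2-SVP in the gas phase, unless something else is named, and a barrier is counted from the complex of the two partners.

Where is the top of the path, and how do the two carbon-carbon contacts stand there? In the calculation, the transition state lies at 18% of the stretch of the path in which the bonds change, and there the carbonyl group is s-cis to the reacting double bond. The thing to look at in this structure is the pair of distances between the ends of the three-atom chain and the two vinyl carbons: at 18% of the stretch of the path in which the bonds change the electronic energy at B3LYP-D3(BJ)/def2-SVP in the gas phase is 1.6 kcal/mol above the complex of the two partners, with C5-C2 at 2.32 Å (bond order 0.27), C8-C1 at 2.82 Å (0.12).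

How high is that in each of the two descriptions available? The path itself has a barrier of 1.6 kcal/mol in electronic energy above the complex of the two partners at B3LYP-D3(BJ)/def2-SVP in the gas phase. A single-point energy on the same geometries yields a barrier of 2.7 kcal/mol in electronic energy above the complex of the two partners at ωB97M-V/def2-TZVP//B3LYP-D3(BJ)/def2-SVP in the gas phase.

Beyond the top, what to follow is again the same pair of contacts, now near the middle of the stretch, and the energy that goes with them. The computed path shows that at 52% of the stretch of the path in which the bonds change the electronic energy at B3LYP-D3(BJ)/def2-SVP in the gas phase is 14.0 kcal/mol below the complex of the two partners, with C5-C2 at 1.77 Å (bond order 0.80), C8-C1 at 2.54 Å (0.41).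

The remaining question is the sequence of the two ring-closing bonds. A marker for each bond helps here, namely the place on the path where its change has reached the midpoint. For the bond at the terminal vinyl carbon, C5-C2 is half changed at 36% of the stretch of the path in which the bonds change. For the bond at the carbon next to the carbonyl group, C8-C1 is half changed at 60% of that stretch. Does the path pause anywhere between these two markers? By the computed profile, the path runs in one stage. As for the sequence itself, along the path C5-C2 changes before C8-C1.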